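At the reactant end of the path stand two partners, the azide `CS(=O)(=O)[N:4]=[N+:3]=[N-:9]` and the allene `C=[C:8]=[CH2:1]`. In the azide, a chain of three nitrogen atoms runs from N4, which carries the methylsulfonyl group, through N3 to the terminal atom N9. As drawn, N3 bears a formal positive charge and N9 a formal negative charge. In the allene, C8 is the central carbon, doubly bonded to the methylene end C1 and to a second methylene end that carries no label.

The step under discussion is drawn as `CS(=O)(=O)[N:4]=[N+:3]=[N-:9].C=[C:8]=[CH2:1]>>C=[C:8]1[N:9]=[N:3][N:4](S(C)(=O)=O)[CH2:1]1`. The step drawn here, read from left to right, is a 1,3-dipolar cycloaddition of an azide to an alkene.

The drawing fixes the connections. Two bonds form, N4-C1 and N9-C8, and they close a five-membered ring made of C1, N4, N3, N9 and C8. Of the three carbons of the allene, C1 receives N4 and C8 receives N9, while the unlabelled carbon receives no new bond. C1-C8 drops to a single bond, and so does N4-N3. In the drawn ring, N4 still carries the methylsulfonyl group, C1 is a ring methylene carbon, and C8 holds its double bond to the unlabelled carbon, which stands outside the ring. The drawn ring carries no formal charges.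

What the drawing leaves open is where the transition state lies, how high it stands, and how far the bond changes have come there. This discussion keeps to what the structures and the calculation show, and one convention holds from here on: unless the sentence names something else, read every energy as electronic energy at B3LYP-D3(BJ)/def2-SVP in the gas phase and every barrier as measured from the complex of the two partners. Bond orders are Wiberg bond orders in the IAO basis.

Where does the transition state lie? The transition state is reached at 36% of the stretch of the path in which the bonds change. The atoms to look at there are N4 and C1, and N9 and C8: once 36% of the stretch of the path in which the bonds change lies behind, the electronic energy at B3LYP-D3(BJ)/def2-SVP in the gas phase has come to 22.5 kcal/mol above the complex of the two partners; N4-C1 measures 2.24 Å (bond order 0.29), N9-C8 measures 2.12 Å (0.33).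

How high is the barrier? The calculation gives a 22.5 kcal/mol barrier in electronic energy above the complex of the two partners at B3LYP-D3(BJ)/def2-SVP in the gas phase, and beside it stands a 25.9 kcal/mol barrier in electronic energy above the complex of the two partners at ωB97M-V/def2-TZVP//B3LYP-D3(BJ)/def2-SVP in the gas phase.

How far have the bond changes come at the transition state? Judged by how far the bond changes have come at the transition state, 30% on average (under 40% early, over 60% late), the transition state is early; the per cent of the stretch says where it lies on the way, which is another measure. The path has a single stage.

On the other side of the saddle point, N4, C1, N9 and C8 remain the atoms to watch: once 98% of the stretch of the path in which the bonds change lies behind, the electronic energy at B3LYP-D3(BJ)/def2-SVP in the gas phase has come to 20.9 kcal/mol below the complex of the two partners; N4-C1 measures 1.66 Å (bond order 0.89), N9-C8 measures 1.46 Å (1.05).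

At 98% of that stretch the path is not yet at its end: the energy there lies 13.8 kcal/mol above the minimum at the product end of the path. The step has a reaction energy of -34.7 kcal/mol in electronic energy between the minima at the two ends of the path at B3LYP-D3(BJ)/def2-SVP in the gas phase.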